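`F/[CH:6]=[CH:8]/[CH:5]=[CH2:1].O=C[C:7](F)=[CH2:4]`

Start with what sits on the reacting carbons. C6, at one end of the diene, carries a fluorine, and its neighbour C8 carries only hydrogen. C1, at the other end, is a bare methylene end, next to C5. In the second molecule, C7 carries both a fluorine and a formyl group, and C4 is a bare methylene end.

The reaction as drawn is `F/[CH:6]=[CH:8]/[CH:5]=[CH2:1].O=C[C:7](F)=[CH2:4]>>O=C[C@@:7]1(F)[CH2:1][CH:5]=[CH:8][C@@H:6](F)[CH2:4]1`. C1-C7 and C6-C4 are the two new bonds, and they close a six-membered ring. C5-C8 rises to a double bond, while C1-C5, C8-C6 and C7-C4 each drop to a single bond. The step drawn here, read from left to right, is a Diels-Alder reaction.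

What does a chemist write down as the barrier of this step? Which kind of energy is meant, and where does the count start? Energies are given in electronic energy at ωB97M-V/def2-TZVP//B3LYP-D3(BJ)/def2-SVP in the gas phase and a barrier is counted from the separated molecules, unless something else is named. On that footing, the step has a barrier of 17.5 kcal/mol in electronic energy above the separated molecules at ωB97M-V/def2-TZVP//B3LYP-D3(BJ)/def2-SVP in the gas phase.

Zero-point energy comes next, and the calculation has a barrier of 19.1 kcal/mol in electronic energy with zero-point energy above the separated molecules at ωB97M-V/def2-TZVP//B3LYP-D3(BJ)/def2-SVP in the gas phase. Enthalpy gives a barrier of 18.3 kcal/mol in enthalpy above the separated molecules at ωB97M-V/def2-TZVP//B3LYP-D3(BJ)/def2-SVP in the gas phase. Free energy is the next kind, and the harmonic treatment gives a barrier of 32.2 kcal/mol in free energy (harmonic, 1 atm) above the separated molecules at ωB97M-V/def2-TZVP//B3LYP-D3(BJ)/def2-SVP in the gas phase. With the low modes treated after Grimme, the step shows a barrier of 32.6 kcal/mol in free energy (low modes after Grimme, 1 atm) above the separated molecules at ωB97M-V/def2-TZVP//B3LYP-D3(BJ)/def2-SVP in the gas phase.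

For a dissolved species, the standard state of a free energy is the fixed reference concentration at which that species is counted, in place of a fixed reference pressure. On that standard state, the harmonic treatment gives a barrier of 30.3 kcal/mol in free energy (harmonic, 1 M) above the separated molecules at ωB97M-V/def2-TZVP//B3LYP-D3(BJ)/def2-SVP in the gas phase. The low-mode treatment gives a barrier of 30.7 kcal/mol in free energy (low modes after Grimme, 1 M) above the separated molecules at ωB97M-V/def2-TZVP//B3LYP-D3(BJ)/def2-SVP in the gas phase.

All of these start from the separated molecules. The two partners can also meet as a complex, and the count can start there instead. From that complex, the calculation has a barrier of 19.2 kcal/mol in electronic energy above the complex of the two partners at ωB97M-V/def2-TZVP//B3LYP-D3(BJ)/def2-SVP in the gas phase. Free energy with the low modes after Grimme, counted the same way, comes to a barrier of 22.1 kcal/mol in free energy (low modes after Grimme, 1 atm) above the complex of the two partners at ωB97M-V/def2-TZVP//B3LYP-D3(BJ)/def2-SVP in the gas phase.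

How far apart do the two zeros lie? Counted from the complex of the two partners the barrier in electronic energy at B3LYP-D3(BJ)/def2-SVP in the gas phase is 3.1 kcal/mol higher than counted from the separated molecules. Keep basis-set superposition in mind: with a double-zeta basis, partners that sit close use each other's basis functions, so the complex and the saddle point both come out a few kcal/mol too low relative to the separated molecules.

Where does the step lead? The step has a -48.1 kcal/mol reaction energy in electronic energy between the minima at the two ends of the path at ωB97M-V/def2-TZVP//B3LYP-D3(BJ)/def2-SVP in the gas phase. The calculation also reports a -43.3 kcal/mol reaction energy in electronic energy between the minima at the two ends of the path at B3LYP-D3(BJ)/def2-SVP in the gas phase.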